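`C=C/[CH:1]=[CH:3]\[CH:6]=[CH:9]/[CH2:8]c1ncco1>>C=C[CH2:1]/[CH:3]=[CH:6]\[CH:9]=[CH:8]\c1ncco1`

`C=C/[CH:1]=[CH:3]\[CH:6]=[CH:9]/[CH2:8]C(F)(F)F>>C=C[CH2:1]/[CH:3]=[CH:6]\[CH:9]=[CH:8]\C(F)(F)F`

As drawn, from left to right, either reaction is a [1,5]-sigmatropic hydrogen shift.

What stays the same in the oxazol-2-yl member and the trifluoromethyl member is the open chain of seven carbon atoms that carries the reaction. This chain is a triene: a vinyl group stands on C1, double bonds join C1 to C3 and C6 to C9, a single bond joins C3 to C6, and C9 is bound to the methylene carbon C8. In both reactions the hydrogen H8 passes from C8 to C1: H8-C8 breaks and H8-C1 forms. Along the chain between these two carbons, C8-C9 rises to a double bond and C6-C3 rises to a double bond, while C9-C6 drops to a single bond and C3-C1 drops to a single bond. The one change between the members is the group on C8, an atom that loses its bond to H8 and takes on the new double bond. The oxazol-2-yl group is a ring of five atoms: three carbons, one nitrogen and one oxygen. It is attached through the ring carbon that lies between nitrogen and oxygen. The trifluoromethyl group is a carbon bearing three fluorine atoms. In each product, C1 is a methylene carbon bearing the vinyl group, double bonds join C3 to C6 and C9 to C8, and the group stands on the doubly bonded C8.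

Both members' barriers are counted from the reactant at its lowest located minimum; no lower barrier is named where the two lie within 1.0 kcal/mol; each structure is the one optimised at B3LYP-D3(BJ)/def2-SVP, whatever the level of its energy; the barriers are told in electronic energy, in the gas phase.

At M06-2X/def2-TZVP one finds a barrier of 38.7 kcal/mol for the oxazol-2-yl member and of 43.4 kcal/mol for the trifluoromethyl member; between the two lies a gap of 4.7 kcal/mol, the oxazol-2-yl member being the lower.

The oxazol-2-yl member's barrier stands at 38.7 kcal/mol and the trifluoromethyl member's at 42.6 kcal/mol at ωB97M-V/def2-TZVP; the oxazol-2-yl member's is the lower by 3.9 kcal/mol.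

From M06-2X/def2-TZVP to ωB97M-V/def2-TZVP the oxazol-2-yl member's barrier moves by 0.0 kcal/mol and the trifluoromethyl member's by -0.8 kcal/mol; with its sign, as the trifluoromethyl member's barrier less the oxazol-2-yl member's, the gap reads +4.7 kcal/mol and then +3.9 kcal/mol: a move of 0.8 kcal/mol.

With 146 pairs of 105 reactions of this class counted, a gap moves by 0.1 kcal/mol in the median where a barrier moves by 0.2 kcal/mol (sizes alone), and by 0.4 kcal/mol or less in eight pairs of ten; the order that is called at M06-2X/def2-TZVP, in 58 pairs, stands at ωB97M-V/def2-TZVP in 53, is turned round in none and is too close to call in 5; this pair is one of those counted.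

For a further pair of this class, the gap at ωB97M-V/def2-TZVP is estimated as the gap at M06-2X/def2-TZVP, plus or minus 0.4 kcal/mol in eight cases of ten; against a gap's 0.1 kcal/mol, a barrier's own median move is 0.2 kcal/mol: twice as much or more; these numbers leave aside how near either level comes to the truth.

This pair's gap moves by 0.8 kcal/mol, beyond the 0.4 kcal/mol that eight of ten keep; the pair's order holds: the oxazol-2-yl member has the lower barrier at M06-2X/def2-TZVP and at ωB97M-V/def2-TZVP.

How often such an estimate holds was counted on some computed cases of the class; for further cases it may hold less often.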